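`O=C(C(F)(F)F)[C:5]#[N+:3][S-:9].CC[C:2](C1CC1)=[O:7]`

Two bonds have to be made, C5-O7 and S9-C2, and you can find the atoms of both in the reaction as drawn: `O=C(C(F)(F)F)[C:5]#[N+:3][S-:9].CC[C:2](C1CC1)=[O:7]>>CC[C@:2]1(C2CC2)[S:9][N:3]=[C:5](C(=O)C(F)(F)F)[O:7]1`. The step drawn here, read from left to right, is a 1,3-dipolar cycloaddition of a nitrile sulfide to a carbonyl group. What are the two molecules? One is the nitrile sulfide: C5 is triple-bonded to N3, which carries the formal positive charge, and N3 is bonded to S9, which carries the formal negative charge. The other is a ketone, with O7 double-bonded to C2. What sits at these atoms? C5 carries a trifluoroacetyl group, a carbonyl carbon bearing a trifluoromethyl group, and C2 carries an ethyl group and a cyclopropyl group. Which end meets which? The carbon end of the nitrile sulfide bonds to the oxygen of the ketone, and the sulfur end bonds to the carbon of the ketone. And what has to be broken? Nothing outright, as you can see from the drawing. O7-C2 drops to a single bond, and C5-N3, a triple bond on the left, is a double bond on the right. The formal charges on N3 and S9 are absent from the product. The new ring has five atoms: C2, S9, N3, C5 and O7. C2 has four different neighbours in the product, O7, S9, the ethyl group and the cyclopropyl group, and it is drawn as one stereoisomer at that centre. The zero of every barrier is the separated molecules; the structures are the gas-phase ones throughout, and a solvent model is laid on them in single-point calculations; barriers are told in electronic energy, at B3LYP-D3(BJ)/def2-SVP. In the gas phase this step's barrier is 2.6 kcal/mol; in a conductor-like polarizable continuum model of acetonitrile it is 4.5 kcal/mol, a shift of +1.9 kcal/mol with the change of medium. Taking the 49 counted steps of the class together, the median shift of the barrier is +3.8 kcal/mol; eight of ten lie between +2.1 kcal/mol and +5.4 kcal/mol; this step, itself counted, lies below that span. As for a further step of this class, to get the barrier in the conductor-like model of acetonitrile, add 3.8 kcal/mol to the one in the gas phase; the margin that goes with the estimate is 1.7 kcal/mol (so far does the span reach from its median); the margin is on the shift alone, not on how true the continuum model is. This step's barrier by the rule is 2.6 kcal/mol plus 3.8 kcal/mol, which is 6.4 kcal/mol; the calculation in the conductor-like model of acetonitrile gives 4.5 kcal/mol, a distance of 1.9 kcal/mol, outside the margin; the barrier in the gas phase, left as it is, lies just as far from the value computed in the conductor-like model of acetonitrile, 1.9 kcal/mol.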